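In `CC(=O)c1ccc([C:6]#[N+:5][N-:4][C:9](C(F)(F)F)=[CH2:3])cc1>>CC(=O)c1ccc([C:6]2=[N:5][N:4]=[C:9](C(F)(F)F)[CH2:3]2)cc1` the reacting atoms form an open chain: C6, N5, N4, C9, C3. C6 carries a phenyl ring, here with an acetyl group on it, and is triply bonded to N5. N5 bears a formal positive charge and N4 a formal negative charge. C9 carries a trifluoromethyl group and is doubly bonded to C3, a methylene end with two hydrogens and no other group. One end of the chain thus bears a ring, and the other bears hydrogen alone.

As drawn, one bond forms, C6-C3, and it closes the chain. The product `CC(=O)c1ccc([C:6]2=[N:5][N:4]=[C:9](C(F)(F)F)[CH2:3]2)cc1` holds a five-membered ring with two adjacent nitrogen atoms and no formal charges. The drawn bonds of the chain shift as well: C9-C3 drops to a single bond, N4-C9 rises to a double bond, and the triple bond C6-N5 becomes a double bond. C3 ends up as the methylene group of the ring, between C6 and C9.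

All of this is common to the five members: the chain, the trifluoromethyl group on C9, the methylene end and the new bond. What differs stands on C6. Each member has a substituted phenyl group there, bonded directly to one end of the new bond, and every varied group lies outside the chain.

The members fall into groups by the place of the substituent. In the 3-nitrophenyl member `[CH2:3]=[C:9]([N-:4][N+:5]#[C:6]c1cccc([N+](=O)[O-])c1)C(F)(F)F` and the 3-(trifluoromethyl)phenyl member `[CH2:3]=[C:9]([N-:4][N+:5]#[C:6]c1cccc(C(F)(F)F)c1)C(F)(F)F`, one group stands meta to the ring carbon bonded to C6, two ring bonds away from it. In the 4-nitrophenyl member `[CH2:3]=[C:9]([N-:4][N+:5]#[C:6]c1ccc([N+](=O)[O-])cc1)C(F)(F)F` and the 4-acetylphenyl member, one group stands para, three ring bonds away. In the pentafluorophenyl member `[CH2:3]=[C:9]([N-:4][N+:5]#[C:6]c1c(F)c(F)c(F)c(F)c1F)C(F)(F)F`, fluorine occupies every remaining ring position, with two fluorine atoms one ring bond away from the ring carbon bonded to C6, and the ring has no hydrogen.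

A second grouping runs across the first. The nitro group appears in both places, and the 3-nitrophenyl and 4-nitrophenyl members differ by that place alone. The nitro group joins the ring through nitrogen, whereas the acetyl and trifluoromethyl groups join it through carbon. The 3-(trifluoromethyl)phenyl member carries two trifluoromethyl groups, one on C9 and one on the ring.

Two questions are open at this point. How high is the barrier to closing C6-C3 in each member? Does the place of the nitro group show in that barrier?

For the comparison that comes next, energies are given in electronic energy at ωB97M-V/def2-TZVP//B3LYP-D3(BJ)/def2-SVP in the gas phase and a barrier is counted from the reactant at its lowest located minimum, unless something else is named. Taking the para acetyl group against the five fluorines, the barrier in electronic energy above the reactant at its lowest located minimum at ωB97M-V/def2-TZVP//B3LYP-D3(BJ)/def2-SVP in the gas phase for the 4-acetylphenyl member, 15.5 kcal/mol, and that for the pentafluorophenyl member, 14.8 kcal/mol, are about the same. For the nitro group in its two places, the barrier in electronic energy above the reactant at its lowest located minimum at ωB97M-V/def2-TZVP//B3LYP-D3(BJ)/def2-SVP in the gas phase for the 3-nitrophenyl member, 15.1 kcal/mol, and that for the 4-nitrophenyl member, 15.9 kcal/mol, are about the same. The meta trifluoromethyl group comes with a 14.9 kcal/mol barrier in electronic energy above the reactant at its lowest located minimum at ωB97M-V/def2-TZVP//B3LYP-D3(BJ)/def2-SVP in the gas phase for the 3-(trifluoromethyl)phenyl member. Across the members, the calculation finds a range of 1.1 kcal/mol between the lowest and the highest value of the barrier in electronic energy above the reactant at its lowest located minimum at ωB97M-V/def2-TZVP//B3LYP-D3(BJ)/def2-SVP in the gas phase in the series.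

The next quantity is the energy of the whole step, from the open chain to the ring. What does each member give? The para acetyl group comes with a reaction energy of -48.3 kcal/mol in electronic energy between the reactant and the product, each at its lowest located minimum at ωB97M-V/def2-TZVP//B3LYP-D3(BJ)/def2-SVP in the gas phase for the 4-acetylphenyl member. The five fluorines come with a reaction energy of -47.5 kcal/mol in electronic energy between the reactant and the product, each at its lowest located minimum at ωB97M-V/def2-TZVP//B3LYP-D3(BJ)/def2-SVP in the gas phase for the pentafluorophenyl member. With the nitro group meta, the ring closure has a reaction energy of -49.7 kcal/mol in electronic energy between the reactant and the product, each at its lowest located minimum at ωB97M-V/def2-TZVP//B3LYP-D3(BJ)/def2-SVP in the gas phase for the 3-nitrophenyl member. Moved to the para place, the same group comes with a reaction energy of -48.6 kcal/mol in electronic energy between the reactant and the product, each at its lowest located minimum at ωB97M-V/def2-TZVP//B3LYP-D3(BJ)/def2-SVP in the gas phase for the 4-nitrophenyl member. The meta trifluoromethyl group gives a reaction energy of -49.2 kcal/mol in electronic energy between the reactant and the product, each at its lowest located minimum at ωB97M-V/def2-TZVP//B3LYP-D3(BJ)/def2-SVP in the gas phase for the 3-(trifluoromethyl)phenyl member.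

One quantity remains: the new bond at the saddle point. The bond orders are of Wiberg's kind, in the IAO basis, at B3LYP-D3(BJ)/def2-SVP. How far has C6-C3 come at the transition state in each member? C6-C3 has covered 29% of the way to its product bond order at the transition state of the 4-acetylphenyl member, and C6-C3 has covered 27% of the way to its product bond order at the transition state of the pentafluorophenyl member. C6-C3 has covered 28% of the way to its product bond order at the transition state of the 3-nitrophenyl member, and C6-C3 has covered 28% of the way to its product bond order at the transition state of the 4-nitrophenyl member. C6-C3 has covered 29% of the way to its product bond order at the transition state of the 3-(trifluoromethyl)phenyl member. The transition state is early in all five members.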